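Read the groups straight off the drawing: `CC(C)(C)O/[CH:4]=[CH:8]/[CH2:1][O:7][C:3](C(F)(F)F)=[NH:5]>>CC(C)(C)O[C@@H:4]([CH:8]=[CH2:1])[NH:5][C:3](C(F)(F)F)=[O:7]`. C4 bears the tert-butoxy group and is double-bonded to C8, and C8 is joined to the methylene end C1. C1 is tied through O7 to C3, which bears the trifluoromethyl group and a double bond to N5. N5 carries one hydrogen.

As drawn, from left to right, this step is a [3,3]-sigmatropic rearrangement of an allylic imidate to an amide (the Overman type). N5-C4 forms and O7-C1 breaks in the same step. C3-O7 rises to a double bond, C1-C8 rises to a double bond, N5-C3 drops to a single bond and C8-C4 drops to a single bond. At the saddle point the reacting atoms form a ring of six atoms, chair-shaped.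

From these structures the forecaster reasoned that the tert-butoxy group would make C4 electron rich, which is probably mistaken, as the electron-rich carbon of an enol ether is the far one, here C8. It reasoned that C4 would then carry the positive character that would build up while O7-C1 loosened. The trifluoromethyl group should weaken O7-C1 and ease the step further. The forecaster expected a barrier clearly below that of an unactivated all-carbon rearrangement. The forecaster thought the carbon-oxygen double bond of the amide would outweigh the carbon-nitrogen double bond of the imidate. The product should lose the enol-ether conjugation and give back a little. The forecaster judged that the net change would be downhill.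

How high is the step? Here the level is ωB97M-V/def2-TZVP//B3LYP-D3(BJ)/def2-SVP in the gas phase, energies are told in electronic energy and a barrier is measured from the reactant at its lowest located minimum, save where something else is named. The calculation finds a barrier of 31.6 kcal/mol at ωB97M-V/def2-TZVP//B3LYP-D3(BJ)/def2-SVP in the gas phase, in electronic energy, above the reactant at its lowest located minimum. On that height, the blind forecast of 25.0 kcal/mol for the barrier in electronic energy above the reactant at its lowest located minimum at ωB97M-V/def2-TZVP//B3LYP-D3(BJ)/def2-SVP in the gas phase lies 6.6 kcal/mol under the calculated value.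

The same saddle point has a second starting point. The path itself gives a barrier of 22.0 kcal/mol at ωB97M-V/def2-TZVP//B3LYP-D3(BJ)/def2-SVP in the gas phase, in electronic energy, above the minimum at the reactant end of the path.

The choice of level comes next. On the geometries optimised at B3LYP-D3(BJ)/def2-SVP, the saddle point's and those of the minima on both sides, the barrier in electronic energy above the reactant at its lowest located minimum in the gas phase comes to 25.4 kcal/mol at B3LYP-D3(BJ)/def2-SVP, 24.8 kcal/mol at B3LYP-D3(BJ)/6-31G(d), 30.1 kcal/mol at PBE0-D3(BJ)/def2-TZVP, 32.1 kcal/mol at ωB97X-D/def2-SVP and 31.6 kcal/mol at ωB97M-V/def2-TZVP. Each of these can be held against the level that made the geometries. With B3LYP-D3(BJ)/def2-SVP as the reference, B3LYP-D3(BJ)/6-31G(d)//B3LYP-D3(BJ)/def2-SVP moves the barrier, counted from the reactant at its lowest located minimum, by no more than 0.6 kcal/mol, in electronic energy in the gas phase: the two values count as about the same. In the second comparison, with B3LYP-D3(BJ)/def2-SVP as the reference, PBE0-D3(BJ)/def2-TZVP//B3LYP-D3(BJ)/def2-SVP gives a barrier, counted from the reactant at its lowest located minimum, that is 4.7 kcal/mol higher, in electronic energy in the gas phase. In the third, with B3LYP-D3(BJ)/def2-SVP as the reference, ωB97X-D/def2-SVP//B3LYP-D3(BJ)/def2-SVP gives a barrier, counted from the reactant at its lowest located minimum, that is 6.7 kcal/mol higher, in electronic energy in the gas phase.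

That leaves where the step leads. The step ends with a reaction energy of -18.1 kcal/mol at ωB97M-V/def2-TZVP//B3LYP-D3(BJ)/def2-SVP in the gas phase, in electronic energy, between the minima at the two ends of the path. It also carries a reaction energy of -19.1 kcal/mol at B3LYP-D3(BJ)/def2-SVP in the gas phase, in electronic energy, between the minima at the two ends of the path. The calculation adds a reaction energy of -16.2 kcal/mol at ωB97M-V/def2-TZVP//B3LYP-D3(BJ)/def2-SVP in the gas phase, in electronic energy, between the reactant and the product, each at its lowest located minimum. The blind forecast of -17.0 kcal/mol for the reaction energy in electronic energy between the reactant and the product, each at its lowest located minimum at ωB97M-V/def2-TZVP//B3LYP-D3(BJ)/def2-SVP in the gas phase lies 0.8 kcal/mol under the calculated value and counts as a hit.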